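Could you take me through this step atom by atom, starting from the drawing?

Gladly; start with the groups at the reacting atoms in `COc1ccc([C:7]2=[CH:5][C@@:10]3(F)[C:3](=O)[O:2][C@@H:11]2[CH:8]=[CH:6]3)cc1>>O=[C:3]=[O:2].COc1ccc(-[c:7]2[cH:11][cH:8][cH:6][c:10](F)[cH:5]2)cc1`. C10 carries a fluorine atom and is bonded to the carbonyl carbon C3. C11 carries one hydrogen and is bonded to O2, the other oxygen of the same ester group. Next to C11 stands C7, which bears a para-methoxyphenyl group and is drawn double to C5, and C5 is joined to C10.

The step drawn here, read from left to right, is a retro-Diels-Alder loss of carbon dioxide from the bicyclic adduct of a 2-pyrone and an alkyne.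

Read the adduct as two bridgehead atoms, C10 and C11, linked by three bridges of two atoms each: C5 and C7, C6 and C8, C3 and O2. Two bonds break, C10-C3 and C11-O2, and these are the two bonds that tie the ester bridge to the bridgeheads. That bridge is lost as one molecule, `O=[C:3]=[O:2]`: O2-C3 rises to a double bond, and C3 ends up doubly bonded to both O2 and its carbonyl oxygen. No new bond joins atoms that were apart in the adduct.

The other product, `COc1ccc(-[c:7]2[cH:11][cH:8][cH:6][c:10](F)[cH:5]2)cc1`, is a biaryl. In the adduct, C5-C7 and C6-C8 are drawn double and C10-C5, C10-C6, C8-C11 and C11-C7 are drawn single; on the product side each of them is a bond of one benzene ring. On that ring the fluorine at C10 and the para-methoxyphenyl group at C7 stand meta to each other, with C5 between them.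

Reaction energies are differences between the separate, relaxed molecules of the two sides; all energies are electronic energies in the gas phase; the geometries come from B3LYP-D3(BJ)/def2-SVP and stay the same at both levels.

This step's reaction energy reads -50.5 kcal/mol at B3LYP-D3(BJ)/def2-SVP and -46.8 kcal/mol at ωB97M-V/def2-TZVP: the reaction energy shifts by +3.7 kcal/mol.

For this class (367 counted steps), the shift has its median at +3.6 kcal/mol; +3.0 kcal/mol to +4.4 kcal/mol holds eight of ten; this step is among those counted and lies inside that span.

With a further step of this class in hand, the class's rule gives that step's reaction energy at ωB97M-V/def2-TZVP as the one at B3LYP-D3(BJ)/def2-SVP plus 3.6 kcal/mol, usually to within 0.8 kcal/mol (how far that span reaches from its median); that margin is on the change of level alone.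

For this step the rule yields -50.5 kcal/mol plus 3.6 kcal/mol, that is -46.9 kcal/mol; at ωB97M-V/def2-TZVP the calculation gives -46.8 kcal/mol; the two values lie 0.1 kcal/mol apart, inside the margin.

How often such an estimate holds was counted on some computed cases of the class; for further cases it may hold less often.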